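Student: How high a barrier does the ethyl carbon face when it moves from the carbonyl carbon to the diamino carbon in `CCC(=O)C(O)=C(N)N`, and what does the saddle point look like?

Tutor: Let us begin with what somebody said who saw only the drawn structures. The forecaster thought at once of an alkyl group travelling across a chain of three carbons. It reasoned that the migrating carbon would have to bridge the chain and would be bound only partly to either terminus. The forecaster judged that such a bridged arrangement should be costly to reach, and it expected the barrier to stand among those of the most difficult rearrangements of this kind. The forecaster argued further that the two amino groups would stabilise the starting material through conjugation, and that the product would lose this. It therefore expected the saddle point to lie toward the product side. From that the forecaster inferred that the migrating carbon should stand somewhat closer to its new partner than to its old one, and that both distances should remain long.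

Now read the structures yourself. The labelled reaction is `C[CH2:9][C:4](=[O:6])[C:5](O)=[C:8](N)N>>C[CH2:9][C:8](N)(N)[C:5](O)=[C:4]=[O:6]`. In the reactant, C9 is the methylene carbon of the ethyl group and is attached to the carbonyl carbon C4. C4 is joined to C5, which bears the hydroxyl group, and C5 is joined to C8, which bears the two amino groups. In the product `C[CH2:9][C:8](N)(N)[C:5](O)=[C:4]=[O:6]` the ethyl group is found on C8. So C9-C4 breaks. The bond C9-C8 forms. The atoms C9, C4, C5 and C8 are the ones that take part, and at the transition state they make up a ring of four atoms. The calculation adds that the path has a single stage.

The new bond comes up for inspection now. The calculation gives C9-C8 at 2.21 Å at the transition state, and it finds C9-C8 at 1.54 Å at the product end of the path. On this distance: the blind forecast of 2.15 Å for C9-C8 at the transition state is 0.06 Å shorter than the calculated value and counts as a hit.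

Then the old bond. The calculation starts with C9-C4 at 1.52 Å at the reactant end of the path and gives C9-C4 at 2.16 Å at the transition state. On this distance: the forecast of 2.25 Å for C9-C4 is 0.09 Å longer than the calculated value and counts as a hit. Setting the two side by side, C9-C8 at the transition state, 2.21 Å, is longer than C9-C4, 2.16 Å.

Distances tell one part of the story, and bond orders tell another. A word on terms: by bond order is meant the Wiberg bond order in the IAO basis, by charge the IAO charge, at B3LYP-D3(BJ)/def2-SVP. The calculation gives a bond order of 0.36 for C9-C8 at the transition state and a bond order of 0.33 for C9-C4. The chain that carries the ethyl group across takes part too, with a bond order of 1.53 for C5-C4, a bond order of 0.99 for C5-C8 and a bond order of 1.84 for C4-O6. As for the migrating carbon itself, the calculation puts -0.27 e on C9 at the reactant end of the path and -0.39 e on C9 at the transition state.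

How far along is each bond? By the calculation, C9-C8 stands at 37% of its change in bond order, while C9-C4 stands at 67% of its change in bond order. For the pair, the two forming and breaking bonds have made 52% of their change in bond order on average. On the position of the saddle point: the blind forecast that the transition state would be late does not hold: the transition state is central.

That leaves your question about the height. A convention is needed for it: unless something else is named, an energy here is an electronic energy at M06-2X/def2-TZVP on geometries from B3LYP-D3(BJ)/def2-SVP in the gas phase, and a barrier is counted from the minimum at the reactant end of the path. For the two ends of the path the calculation gives a reaction energy in electronic energy between the minima at the two ends of the path at M06-2X/def2-TZVP//B3LYP-D3(BJ)/def2-SVP in the gas phase that comes to 28.3 kcal/mol. For the climb to the saddle point the calculation gives a 79.9 kcal/mol barrier in electronic energy above the minimum at the reactant end of the path at M06-2X/def2-TZVP//B3LYP-D3(BJ)/def2-SVP in the gas phase. On the barrier: the blind forecast of 50.0 kcal/mol for the barrier in electronic energy above the minimum at the reactant end of the path at M06-2X/def2-TZVP//B3LYP-D3(BJ)/def2-SVP in the gas phase lies 29.9 kcal/mol under the calculated value.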